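`C[SiH:6](C)[C@H:2]1[CH:9]=[CH:1][CH:4]=[C:5]1c1ccc(F)cc1`

Si6-C9 has to form and Si6-C2 has to break in this reaction: `C[SiH:6](C)[C@H:2]1[CH:9]=[CH:1][CH:4]=[C:5]1c1ccc(F)cc1>>C[SiH:6](C)[C@@H:9]1[CH:2]=[C:5](c2ccc(F)cc2)[CH:4]=[CH:1]1`. The step drawn here, read from left to right, is a [1,5]-sigmatropic shift of a silyl group around a cyclopentadiene ring. The reactant, `C[SiH:6](C)[C@H:2]1[CH:9]=[CH:1][CH:4]=[C:5]1c1ccc(F)cc1`, has a five-membered carbon ring made of C2, C9, C1, C4 and C5. C2 is the one saturated ring carbon. It bears a hydrogen and the dimethylsilyl group, attached through Si6, and Si6 itself carries two methyl groups and a hydrogen. The ring's two double bonds lie between C9 and C1 and between C4 and C5, with a single bond between C1 and C4. C9, C1 and C4 each bear a hydrogen. C5 has no hydrogen: it carries a para-fluorophenyl group. C2 has two ring neighbours, C5 with that aryl group and C9 with its hydrogen, and the silicon ends up on C9. Si6-C2 breaks and Si6-C9 forms, one bond of each kind, and the two carbons involved stay joined to each other by their ring bond. Around the rest of the ring the double bonds shift: C2-C5 rises to a double bond, C1-C4 rises to a double bond, C9-C1 drops to a single bond and C4-C5 drops to a single bond. The fluorophenyl ring takes no part in these changes of bonding, and neither do the methyl groups on Si6. The product, `C[SiH:6](C)[C@H:9]1[CH:1]=[CH:4][C:5](c2ccc(F)cc2)=[CH:2]1`, has C9 as its saturated ring carbon, bearing the dimethylsilyl group and a hydrogen, while C2 is now an alkene carbon with one hydrogen, double-bonded to the aryl-bearing C5. On geometries from B3LYP-D3(BJ)/def2-SVP throughout: electronic energies in the gas phase, with barriers from the reactant at its lowest located minimum. 12.6 kcal/mol at M06-2X/def2-TZVP, 13.5 kcal/mol at ωB97M-V/def2-TZVP: this step's barrier moves by +0.9 kcal/mol between the two. That move has a median of +1.0 kcal/mol in its class (212 steps computed alike) and runs from +0.7 kcal/mol to +1.1 kcal/mol in eight of ten: this step lies inside that span. A next step of this class computed alike: its barrier at M06-2X/def2-TZVP plus the class's median, give or take 0.3 kcal/mol, is what to expect at ωB97M-V/def2-TZVP: it held in eight of ten or more of these steps. This step's own sum, 13.6 kcal/mol, misses its barrier at ωB97M-V/def2-TZVP by 0.1 kcal/mol: within the allowance.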